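`CC(=O)[C:8]#[N+:9][N-:7]C.[CH2:3]=[O:4]`

We start at the board with a ring of five atoms, C8, N9, N7, C3 and O4, the reacting atoms of this step, and we walk round it once. The step as drawn is `CC(=O)[C:8]#[N+:9][N-:7]C.[CH2:3]=[O:4]>>CC(=O)[C:8]1=[N:9][N:7](C)[CH2:3][O:4]1`. The step drawn here, read from left to right, is a 1,3-dipolar cycloaddition of a nitrile imine to a carbonyl group.

On the left stand two molecules. In `C[N-:7][N+:9]#[C:8]C(C)=O` a chain runs from N7 through N9 to C8. N7 carries a methyl group and a formal negative charge, N9 carries a formal positive charge, and C8 carries an acetyl group. C8-N9 is drawn as a triple bond. The partner `[CH2:3]=[O:4]` brings C3 and O4, joined by a double bond.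

On the right, in `CC(=O)[C:8]1=[N:9][N:7](C)[CH2:3][O:4]1`, all five atoms belong to one ring, and the drawing has no formal charges left. Let us trace that ring with a finger: N7 is bonded to C3, C3 to O4, O4 to C8, C8 to N9, and N9 back to N7. The acetyl group stays on C8 and the methyl group stays on N7.

So two bonds form: C8-O4 forms and N7-C3 forms. O4-C3 drops to a single bond, and C8-N9 is drawn double on the right. The drawing ends there, and the path between its two sides is still open to us. We walk it now from the reactant end, and we need two conventions on the board.

What follows is electronic energy at B3LYP-D3(BJ)/def2-SVP in the gas phase wherever nothing else is named, with each barrier counted from the complex of the two partners. For the bonds, the bond orders are of Wiberg's kind, in the IAO basis.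

We keep our eyes on two pairs of atoms, C8 with O4 and N7 with C3. At 3% of the stretch of the path in which the bonds change the electronic energy at B3LYP-D3(BJ)/def2-SVP in the gas phase is 2.9 kcal/mol above the complex of the two partners, with C8-O4 at 2.59 Å (bond order 0.04), N7-C3 at 2.43 Å (0.12).

Where does the transition state lie? The transition state lies at 42% of the stretch of the path in which the bonds change.

How far have the bond changes come there? Judged by how far the bond changes have come at the transition state, 25% on average (under 40% early, over 60% late), the transition state is early; the per cent of the stretch says where it lies on the way, which is another measure.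

How high does the transition state stand? The calculation gives a barrier of 6.9 kcal/mol in electronic energy above the complex of the two partners at B3LYP-D3(BJ)/def2-SVP in the gas phase. Beside it stands a barrier of 8.9 kcal/mol in electronic energy above the complex of the two partners at ωB97M-V/def2-TZVP//B3LYP-D3(BJ)/def2-SVP in the gas phase.

The path runs in one stage.

Now we return to the same two pairs, C8 with O4 and N7 with C3, at the next point on the board. At 50% of the stretch of the path in which the bonds change the electronic energy at B3LYP-D3(BJ)/def2-SVP in the gas phase is 6.2 kcal/mol above the complex of the two partners, with C8-O4 at 2.07 Å (bond order 0.29), N7-C3 at 2.04 Å (0.41).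

The point at 50% of that stretch is not the path's end: its energy stands 51.6 kcal/mol above the minimum at the product end of the path. The step has a -45.4 kcal/mol reaction energy in electronic energy between the minima at the two ends of the path at B3LYP-D3(BJ)/def2-SVP in the gas phase.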